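Looking at these two molecules, how high is the barrier, and what do the changing bonds look like at the saddle point?

Let us begin with the drawn structures: `Clc1c(/C=C2\C(=O)N(C(=S)S2)[CH2:5]CC(=O)OC)ccc(c1)Cl.c1ccc2c(c1)C(=O)[N:8](C2=O)[O:7]>>c1(ccc(Cl)cc1Cl)/C=C1/SC(=S)N(C1=O)[CH:5]CC(=O)OC.C1(=O)[N:8]([OH:7])C(c2c1cccc2)=O`. The substrate holds a five-membered ring with a ring carbonyl and a thiocarbonyl. C5 is bonded to the ring nitrogen, to H5, to a second hydrogen and to a methylene carbon of the chain that ends in the ester group. In the phthalimide oxyl, O7 is bonded to N8 and bears the unpaired electron. As drawn, C5-H5 breaks and H5-O7 forms.

The reaction is a hydrogen atom transfer to the phthalimide N-oxyl radical.

Let us hear what someone would reason from the drawing alone. The forecaster had the structures, the bonds that change, the method and what was asked, and no number. The forecaster reasoned that the nitrogen lone pair would help the new radical at C5 only weakly, because that lone pair would be tied up with the ring carbonyl and the thiocarbonyl. It reasoned that the carbon-hydrogen bond should remain somewhat stronger than the new oxygen-hydrogen bond, so the step should be somewhat uphill. The forecaster thought charge transfer to the electrophilic oxyl should give limited help, because the imide-like nitrogen on C5 and the nearby ester group would make a poor donor. The forecaster assumed that contacts between the two partners would be partly given up as the geometry tightens, which would add to the barrier. The forecaster inferred one figure for the barrier from these points. Since the step should be uphill, the forecaster expected H5 to stand somewhat past the midpoint at the transition state. It reasoned that H5-O7 should be the shorter of the two distances, because oxygen would form shorter bonds to hydrogen.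

Now to the calculation: gas-phase electronic energy is meant, counted from the two partners' complex. Both energies and geometries were taken from a neural network potential, OrbMol v2. The potential imitates ωB97M-V/def2-TZVPD. A small network trained on related steps at the potential's target DFT level corrected the electronic energies.

The step has a barrier of 28.7 kcal/mol. The blind forecast of 17.0 kcal/mol for the barrier ended up 11.7 kcal/mol too low. Between its two sides this step carries a 9.6 kcal/mol reaction energy, between the minima at either end, where the products remain together as one complex. Just one starting arrangement and conformer of the partners was followed.

Next, the geometry around H5. The oxyl's N8-O7 bond shows an N8-O7 length of 1.25 Å at the start of the path, an N8-O7 distance of 1.33 Å at the saddle and an N8-O7 distance of 1.36 Å at the product end of the path. On the carbon side, the reactant has C5-H5 measuring 1.09 Å at the path's reactant end. The transition state has a C5-H5 length of 1.34 Å in the transition structure, and the forecast of 1.32 Å for C5-H5 ended up 0.02 Å too short. On the oxygen side, the product has H5-O7 measuring 0.98 Å at the end of the path. The transition state shows H5-O7 measuring 1.19 Å. For this bond, the guess of 1.18 Å for H5-O7 lay 0.01 Å too short. Zero-point energy is not part of the electronic energies, and a hydrogen moves in this step.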